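`Clc1ccc2c(nc(o2)SC[CH2:4][C:2]([N:5]([CH:6]2CCS(=O)(=O)CC2)[CH3:3])=[O:1])c1`

The sulfone ring on C6, the chain running from C4 through sulfur to the chlorobenzoxazole, and the methyl C3 on N5 all come through this step unchanged. Here is our molecule: `Clc1ccc2c(nc(o2)SC[CH2:4][C:2]([N:5]([CH:6]2CCS(=O)(=O)CC2)[CH3:3])=[O:1])c1`. We put a finger on C2-N5, the bond joining the carbonyl carbon C2 to the amide nitrogen N5. No bond forms or breaks: this is a rotation around the carbon-nitrogen bond of a tertiary amide. On the board, N5 carries methyl C3 and ring methine C6, while C2 carries O1 and methylene C4. Geometries and energies were computed with OrbMol v2, a neural network potential. C3 and C6 trade places: C3 is on the side of O1 in the form it leaves, C6 in the form it reaches.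

The forecaster began from the nitrogen lone pair feeding into the carbonyl, which gave C2-N5 a partial double-bond character that turning had to break, and pictured the nitrogen pyramidalised at the saddle point with its lone pair roughly perpendicular to the carbonyl π system. A simple dialkyl amide in the gas phase served as the reference. In the form it left, C3 lay beside O1, which pressed the branched methine C6 against methylene C4, and the forecaster judged that this crowding, though eased a little by the methine hydrogen pointing inward, was released on turning and took a little off the barrier. The sulfone ring seemed too remote to do more than trim the donation from nitrogen, and the flexible chain too far away to add much beyond weak folding contacts. The forecaster therefore committed to a barrier just under the reference. The axis was expected to stretch almost to a single-bond value, helped a little by the branched substituent.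

We open the calculation with the energies. Gas-phase electronic energy is meant, counted from the starting form. The turn passes over a saddle point 16.6 kcal/mol above the start. The barrier is that of one initial conformer. The guess for the barrier, 16.5 kcal/mol, was 0.1 kcal/mol too low. End minus start comes to 0.3 kcal/mol, and the two count as level. The potential mimics ωB97M-V with def2-TZVPD.

Now we read the geometry, starting from the axis. In the form it leaves C2-N5 is 1.36 Å, at the transition state 1.44 Å, in the form it reaches 1.36 Å. For the axis at the transition state the guess came to 1.45 Å, 0.01 Å too long. At the transition state the angle sum at N5 comes to about 335°; it is 359° in the form it leaves and 360° in the form it reaches. At the transition state C3 and C6 straddle the carbonyl plane and lean toward O1. The torsion angle O1-C2-N5-C3 reads 64° at the saddle, against about 5° in the form it leaves and about 180° in the form it reaches, and the dihedral angle O1-C2-N5-C6 reads -65° in the transition structure, against about 180° in the form it leaves and about 0° in the form it reaches. C2-O1 goes from 1.22 Å in the form it leaves to 1.20 Å in the transition structure and to 1.22 Å in the form it reaches, and at the saddle point C2-C4 reads 1.50 Å; it is 1.52 Å in the form it leaves and 1.52 Å in the form it reaches. Just one of the two ways over the top was computed.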